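The first thing to catch the forecaster's eye on seeing the structures is a single open chain with an unsaturated unit at each end: `CO/[CH:6]=[CH:4]/CCC/[CH:1]=[C:9](\Cl)[CH:8]=[CH2:2]>>CO[C@@H:6]1[CH2:2][CH:8]=[C:9](Cl)[C@@H:1]2CCC[C@H:4]21`. C1, C9, C8 and C2 make up a diene with a chlorine on C9. C2 is its methylene end. C4 and C6 share a double bond with a methoxy group on C6, and three methylene carbons tie C4 to C1. Two bonds form, C2-C6 and C1-C4. C8-C9 rises to a double bond, while C2-C8, C9-C1 and C6-C4 each drop to a single bond. The product holds a six-membered ring fused to a five-membered ring. It keeps the chlorine on C9 and the methoxy group on C6. The step drawn here, read from left to right, is an intramolecular Diels-Alder reaction. The saddle point on this path has a trans ring fusion.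

The forecaster reasoned that the methoxy group should make the dienophile electron-rich, with the nucleophilic character concentrated on C4. It reasoned that the chlorine on C9 should lower the acceptor orbital of the diene, with the larger coefficient at C1. The forecaster concluded that the interaction between C4 and C1 should dominate. It expected the short tether to close that same bond. The forecaster reasoned that C2-C6 should link the oxygen-bearing carbon to the remote end of the diene. A transition state with C1-C4 short and C2-C6 considerably longer was therefore expected. The forecaster expected a barrier in the range of a thermal reaction between a weakly activated diene and a moderately activated dienophile. It thought that the tether should lower that barrier somewhat. It argued that the trans fusion should raise the barrier, with only three tether carbons and an unfavourable twist of the enol ether. The forecaster pictured one bond on its way and the other still long. It concluded that the transition state should sit in the middle of the path, resembling neither reactant nor product.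

Now the geometry of the saddle point, beginning at the methylene end of the diene. The optimised structure has C2-C6 at 2.28 Å at the transition state. The forecast of 2.42 Å for C2-C6 was 0.14 Å too long, which counts as a hit. The other new bond joins the two carbons that carry the tether, and there the optimised structure has C1-C4 at 2.13 Å. The forecast of 2.12 Å for C1-C4 was 0.01 Å too short, which counts as a hit. The product side of the path has C2-C6 at 1.54 Å at the product end of the path and C1-C4 at 1.54 Å.

The electron count in each bond is the next question. Bond orders are Wiberg bond orders in the IAO basis and charges are IAO charges, at B3LYP-D3(BJ)/def2-SVP. The bond order of C1-C4 at the transition state, 0.41, is larger than that of C2-C6, 0.35. C2-C6 has made 36% of its change in bond order at the transition state, and C1-C4 has made 42% of its change in bond order. Within the diene frame the saddle point shows a C8-C9 bond order of 1.36, a C2-C8 bond order of 1.51 and a C9-C1 bond order of 1.41. The enol ether unit shows a C6-C4 bond order of 1.41. Along the path the bonds change in one stage. On average the two forming bonds stand at 39% of their change in bond order at the transition state. The blind forecast that the transition state would be central does not hold: the transition state is early.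

The energies remain. The setting, unless another is named: electronic energy, M06-2X/def2-TZVP//B3LYP-D3(BJ)/def2-SVP, the gas phase, with a barrier measured from the reactant at its lowest located minimum. Between the two ends of the path lies a -29.7 kcal/mol reaction energy at M06-2X/def2-TZVP//B3LYP-D3(BJ)/def2-SVP in the gas phase, in electronic energy, between the reactant and the product, each at its lowest located minimum. The surrounding medium comes up before the climb itself. Going from the gas phase to the SMD (solvation model based on density) continuum model of acetonitrile at B3LYP-D3(BJ)/def2-SVP, in electronic energy, moves the barrier, counted from the reactant at its lowest located minimum, by 0.3 kcal/mol: the two values count as about the same. Going from the gas phase to the SMD (solvation model based on density) continuum model of toluene at B3LYP-D3(BJ)/def2-SVP, in electronic energy, moves the barrier, counted from the reactant at its lowest located minimum, by 0.1 kcal/mol: the two values count as about the same. The climb to the saddle point is the remaining question. Keeping the structures of the saddle point and of the minima on both sides as B3LYP-D3(BJ)/def2-SVP gave them, the barrier in electronic energy above the reactant at its lowest located minimum in the gas phase is 29.1 kcal/mol at B3LYP-D3(BJ)/def2-SVP, 31.7 kcal/mol at B3LYP-D3(BJ)/def2-TZVP, 30.9 kcal/mol at M06-2X/6-31G(d), 33.6 kcal/mol at ωB97X-D/6-311+G(d,p) and 33.8 kcal/mol at M06-2X/def2-TZVP. The blind forecast of 24.0 kcal/mol for the barrier in electronic energy above the reactant at its lowest located minimum at M06-2X/def2-TZVP//B3LYP-D3(BJ)/def2-SVP in the gas phase was 9.8 kcal/mol too low.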